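Student: Which atoms change partners in this step, and what can I carry over to a further step of the same kind?

Tutor: Look first at what sits on and next to the reacting atoms in `C[SiH:3](C)[CH2:4][C:7](c1cccc([N+](=O)[O-])c1)=[O:6]>>C[SiH:3](C)[O:6][C:7](c1cccc([N+](=O)[O-])c1)=[CH2:4]`. The step drawn here, read from left to right, is a 1,3-shift of a silyl group from carbon to oxygen. On the left stands a ketone. Its carbonyl carbon C7 is double-bonded to O6 and carries two carbon substituents: a benzene ring and the methylene carbon C4. That ring bears a nitro group, meta to the ring carbon joined to C7, and the nitro group is drawn with a formal positive charge on nitrogen and a formal negative charge on one of its oxygens. C4 has two hydrogens and stands between C7 and the silicon atom Si3. Si3 carries two methyl groups and one hydrogen, and C4 is its fourth partner. O6 has no bond to silicon on this side.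

On the right stands a silyl enol ether, an isomer of the ketone. O6 links C7 and Si3, and C4 is a methylene end whose one partner besides its hydrogens is C7. Si3-O6 is the new bond, and Si3-C4 is lost. In the same step, C4-C7 rises to a double bond and C7-O6 drops to a single bond.

Both levels are run on one set of geometries, from B3LYP-D3(BJ)/def2-SVP; all energies are electronic energies in the gas phase; a reaction energy is the difference between the reactant and the product, each at its lowest located minimum. This step's reaction energy is -6.4 kcal/mol at B3LYP-D3(BJ)/def2-SVP and -9.1 kcal/mol at B3LYP-D3(BJ)/def2-TZVP: the reaction energy shifts by -2.7 kcal/mol. Among the 203 steps counted for this class, the median shift is -2.5 kcal/mol, with eight of ten between -3.3 kcal/mol and -1.8 kcal/mol; this step is among those counted and lies inside that span. Given a further step of the class, the class's rule gives its reaction energy at B3LYP-D3(BJ)/def2-TZVP as the one at B3LYP-D3(BJ)/def2-SVP less 2.5 kcal/mol, usually to within 0.8 kcal/mol, as far as that span reaches from the median; it is the shift's spread that the margin measures: how near either level comes to the true value is another matter. Applied to this step, the rule turns -6.4 kcal/mol into -8.9 kcal/mol (less 2.5 kcal/mol), against -9.1 kcal/mol at B3LYP-D3(BJ)/def2-TZVP; 0.2 kcal/mol apart, inside the margin.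

How often such an estimate holds was counted on some computed cases of the class; for further cases it may hold less often.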